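Read as drawn, the reaction `Clc1ccc([C:5]#[N+:1][S-:9])cc1.CC(=O)[C:2]#[CH:4]>>CC(=O)[c:2]1[s:9][n:1][c:5](-c2ccc(Cl)cc2)[cH:4]1` has a para-chlorophenyl ring on C5 and an acetyl group on C2, while C4 bears a single hydrogen.

The step drawn here, read from left to right, is a 1,3-dipolar cycloaddition of a nitrile sulfide to an alkyne.

The nitrile sulfide `[S-:9][N+:1]#[C:5]c1ccc(Cl)cc1` is an open chain of C5, N1 and S9: C5 is triple-bonded to N1, N1 carries a formal positive charge, and S9, at the end of the chain, carries a formal negative charge. The alkyne `[CH:4]#[C:2]C(C)=O` has C4 as its terminal carbon and C2 as its inner carbon, and the carbon attached to C2 is the carbonyl carbon of the acetyl group.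

The product `CC(=O)[c:2]1[cH:4][c:5](-c2ccc(Cl)cc2)[n:1][s:9]1` holds a five-membered ring of one sulfur, one nitrogen and three carbons, and it has no formal charges. Two bonds are new on the product side: C5-C4 joins the aryl-bearing carbon of the nitrile sulfide to the hydrogen-bearing carbon of the alkyne, and S9-C2 joins the sulfur to the acetyl-bearing carbon of the alkyne. No bond drawn on the left is gone from the right. C5-N1 and C4-C2, both drawn triple on the left, are double bonds in a Kekulé drawing of the product. In the ring, S9 is bonded to N1 and C2, which places the acetyl group on the ring carbon next to sulfur and the chlorophenyl ring on the ring carbon next to nitrogen, with C4 and its hydrogen between those two carbons.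

The geometries come from B3LYP-D3(BJ)/def2-SVP and stay the same at both levels; the energies are electronic, in the gas phase; a reaction energy is the difference between the separate, relaxed molecules of the two sides.

At B3LYP/def2-SVP this step's reaction energy is -77.2 kcal/mol; at B3LYP-D3(BJ)/def2-SVP it is -85.2 kcal/mol; the shift is -8.0 kcal/mol.

Among the 396 steps counted for this class, the shift has its median at -8.8 kcal/mol; -10.6 kcal/mol to -7.0 kcal/mol holds eight of ten; this step, one of those counted, lies inside that span.

On a further step of the class, its reaction energy at B3LYP/def2-SVP less 8.8 kcal/mol stands for the one at B3LYP-D3(BJ)/def2-SVP, with a margin of 1.8 kcal/mol, as far as that span reaches from the median; such a margin covers the move from one level to the other and says nothing of the error left at the second.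

Worked on this step, -77.2 kcal/mol less 8.8 kcal/mol makes -86.0 kcal/mol; at B3LYP-D3(BJ)/def2-SVP the calculation gives -85.2 kcal/mol; the two values lie 0.8 kcal/mol apart, inside the margin.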